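The reactant `C[C@H:8]1[CH:5]=[C:6](c2ccccc2F)[CH2:9][C:4]1=[O:7]` is a five-membered cyclic ketone. Its carbonyl carbon C4 carries O7 and has two ring neighbours: C8, which bears a methyl group and one hydrogen, and C9, a methylene. C8 is joined to C5, C9 is joined to C6, and the ring double bond links C5 to C6. C5 carries one hydrogen, and C6 carries an aryl group, a phenyl ring with fluorine in the ortho position. The methyl group thus stands on an atom whose bond to C4 must break, and the aryl group stands on C6, next to both C5 and C9. The reactant of the other path, `C[C@@H:8]1[CH:5]=[C:6](c2ccccc2F)[CH2:9][C:4]1=[O:7]`, is drawn as its mirror image, with the opposite handedness at C8, but either enantiomer can take either path.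

Both paths change the same bonds. C8-C4 breaks, C9-C4 breaks, and C4 leaves with O7 as carbon monoxide. C8-C5 rises to a double bond, C6-C9 rises to a double bond, C4-O7 rises to a triple bond, and C5-C6 drops to a single bond. The paths go by the name of the alkene they leave behind. The Z-alkene path gives `[CH2:9]=[C:6](/[CH:5]=[CH:8]\C)c1ccccc1F`, and the E-alkene path gives `[CH2:9]=[C:6](/[CH:5]=[CH:8]/C)c1ccccc1F`. In the E-alkene product the methyl group and C6 stand trans across C8-C5, and in the Z-alkene product they stand cis.

The forecaster reasoned that the two paths would differ only in the way the methyl group on C8 would rotate as C8-C4 stretched. The forecaster pictured the methyl group on the Z-alkene path swinging toward C6 and its aryl group. On the E-alkene path the methyl group would turn outward, with only the hydrogen on C5 nearby. The forecaster thought that the ortho fluorine would keep the aryl group twisted and close to the reacting atoms. The forecaster argued that the price of that approach would reach the barrier almost undiminished. The forecaster expected that the E-alkene path would have the lower barrier, and it guessed a figure for the gap.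

Unless something else is named, an energy here is an electronic energy at ωB97M-V/def2-TZVP on geometries from B3LYP-D3(BJ)/def2-SVP in the gas phase, and a barrier is counted from the reactant at its lowest located minimum. The blind forecast that the E-alkene path would have the lower barrier holds: the barrier in electronic energy above the reactant at its lowest located minimum at ωB97M-V/def2-TZVP//B3LYP-D3(BJ)/def2-SVP in the gas phase on the Z-alkene path, 61.1 kcal/mol, is higher than that on the E-alkene path, 55.6 kcal/mol. As for the size of the separation, the blind forecast of 2.5 kcal/mol for the gap by which the E-alkene path would lie below the other, both barriers taken in electronic energy above the reactant at its lowest located minimum at ωB97M-V/def2-TZVP//B3LYP-D3(BJ)/def2-SVP in the gas phase, came out 3.0 kcal/mol too small. In the calculation, the barrier in electronic energy above the reactant at its lowest located minimum at ωB97M-V/def2-TZVP//B3LYP-D3(BJ)/def2-SVP in the gas phase of the Z-alkene path lies 5.5 kcal/mol above that of the E-alkene path. The E-alkene path is favoured over the Z-alkene path, of the paths computed.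

The two transition states can now be set against each other through the two bonds that break at C4. Charges are IAO charges and bond orders are Wiberg bond orders in the IAO basis, at B3LYP-D3(BJ)/def2-SVP. The transition state is central in both paths. The balance between the two breaking bonds is the place to look for a difference: the synchronicity at the Z-alkene transition state, 1.00, is larger than that at the E-alkene transition state, 0.91. Bond by bond on the Z-alkene path, C9-C4 and C8-C4 are about equally far along at the Z-alkene transition state. Beyond that balance, the two paths are about the same in the mean share of their change in bond order that the two breaking bonds have made, the charge on C8, the charge on C9 and the charge on C4, all at the transition state.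

Each path also has its own product, and the reaction energies are the next quantity to set side by side. The reaction energy in electronic energy between the separate, relaxed molecules of the two sides at ωB97M-V/def2-TZVP//B3LYP-D3(BJ)/def2-SVP in the gas phase on the Z-alkene path, 27.7 kcal/mol, is higher than that on the E-alkene path, 24.9 kcal/mol. One further comparison uses the method that supplied the geometries. The barrier in electronic energy above the reactant at its lowest located minimum at B3LYP-D3(BJ)/def2-SVP in the gas phase on the Z-alkene path, 59.1 kcal/mol, is higher than that on the E-alkene path, 53.9 kcal/mol.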